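The bonds to be made and broken stand in this drawing: `CC(C)[S@@:4](=O)[O:2][CH2:5][C:1](C)=[CH2:9]>>CC(C)[S:4](=O)([CH2:9][C:1](C)=[CH2:5])=[O:2]`. C9-S4 has to be made and C5-O2 has to be broken. The step drawn here, read from left to right, is a [2,3] rearrangement of an allyl sulfinate to an allyl sulfone.

What else changes? Follow the chain of atoms on the left. S4 carries an isopropyl group, a second oxygen and O2. O2 is joined to C5, C5 to C1, and C1 carries a methyl group and the double bond to C9. Where does the new bond land? On C9, the methylene end of that double bond, and C5 is a different carbon. Now look at the right side. C9-C1 drops to a single bond, and C1-C5 rises to a double bond. O2 is bound to S4 alone, and O2-S4 rises to a double bond. At the transition state the reacting atoms form a ring of five atoms: S4, O2, C5, C1 and C9.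

So you know the atoms. How high is the climb, though, and what do you mean when you say "the barrier" of this one saddle point? From where is it counted? And what happens to the number when the structures stay and the level changes?

Let us fix the terms: what follows is electronic energy at ωB97M-V/def2-TZVP on geometries from B3LYP-D3(BJ)/def2-SVP in the gas phase, with each barrier counted from the reactant at its lowest located minimum, wherever nothing else is named. This step has a barrier that comes to 37.4 kcal/mol in electronic energy above the reactant at its lowest located minimum at ωB97M-V/def2-TZVP//B3LYP-D3(BJ)/def2-SVP in the gas phase.

Now the starting point. The minimum at the reactant end of the path is a starting point of its own, and from there you read a barrier that comes to 37.4 kcal/mol in electronic energy above the minimum at the reactant end of the path at ωB97M-V/def2-TZVP//B3LYP-D3(BJ)/def2-SVP in the gas phase.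

What about the level? Keep the geometries and change only the energy calculation. One set of structures, the saddle point and the minima on both sides as optimised at B3LYP-D3(BJ)/def2-SVP, gives a barrier in electronic energy above the reactant at its lowest located minimum in the gas phase of 36.1 kcal/mol at B3LYP-D3(BJ)/def2-SVP, 37.9 kcal/mol at PBE0-D3(BJ)/def2-SVP, 31.4 kcal/mol at PBE0-D3(BJ)/def2-TZVP, 39.6 kcal/mol at ωB97X-D/6-311+G(d,p) and 37.4 kcal/mol at ωB97M-V/def2-TZVP. How far does each sit from the geometry's own level? Take them one at a time. From B3LYP-D3(BJ)/def2-SVP to PBE0-D3(BJ)/def2-SVP//B3LYP-D3(BJ)/def2-SVP the barrier, counted from the reactant at its lowest located minimum, rises by 1.8 kcal/mol; both barriers are in electronic energy in the gas phase. Next, from B3LYP-D3(BJ)/def2-SVP to PBE0-D3(BJ)/def2-TZVP//B3LYP-D3(BJ)/def2-SVP the barrier, counted from the reactant at its lowest located minimum, falls by 4.7 kcal/mol; both barriers are in electronic energy in the gas phase. Then, from B3LYP-D3(BJ)/def2-SVP to ωB97X-D/6-311+G(d,p)//B3LYP-D3(BJ)/def2-SVP the barrier, counted from the reactant at its lowest located minimum, rises by 3.5 kcal/mol; both barriers are in electronic energy in the gas phase.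

And where does the step lead? The step has a reaction energy that comes to 3.5 kcal/mol in electronic energy between the minima at the two ends of the path at B3LYP-D3(BJ)/def2-SVP in the gas phase. The step shows a reaction energy that comes to -10.4 kcal/mol in electronic energy between the minima at the two ends of the path at ωB97M-V/def2-TZVP//B3LYP-D3(BJ)/def2-SVP in the gas phase.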